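The reactant `C[C:9]1=[C:2](c2ccc(F)cc2)[CH2:4][C:3](=O)[O:8][CH2:5]1` is a six-membered cyclic ester, a lactone, whose ring runs C9, C2, C4, C3, O8, C5 and back to C9. C9 carries a methyl group and C2 a para-fluorophenyl group, and these two carbons share the one carbon-carbon double bond of the ring. C4 is a methylene group between C2 and the carbonyl carbon C3. C5 is another methylene group, between C9 and the ring oxygen O8. The two alkene carbons are bonded to each other, the two ring atoms of the ester group are bonded to each other, and the methylene carbons link one pair to the other.

The reaction as drawn is `C[C:9]1=[C:2](c2ccc(F)cc2)[CH2:4][C:3](=O)[O:8][CH2:5]1>>C[C:9]([C:2](c1ccc(F)cc1)=[CH2:4])=[CH2:5].O=[C:3]=[O:8]`. The ring comes apart at two places and leaves two molecules: the diene `[CH2:5]=[C:9](C)[C:2](=[CH2:4])c1ccc(F)cc1` and carbon dioxide, `O=[C:3]=[O:8]`. Two bonds break, C4-C3 and C5-O8, and they are the two that tie the methylene carbons to the ester atoms. C4-C2 rises to a double bond, and C9-C5 rises to a double bond as well. C2-C9 drops to a single bond and becomes the link between the two new double bonds of the diene. O8-C3 rises to a double bond. Each of the remaining changes is one of order between atoms that are already neighbours in the reactant. The methyl and fluorophenyl groups pass into the diene with their own bonds as drawn. How high is the saddle point that joins these two ends of the path?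

Energies are electronic, at B3LYP-D3(BJ)/def2-SVP; the barrier is counted from the minimum at the reactant end of the path; each number in a solvent rests on single points at the gas-phase geometries and is set against the gas phase; 0.5 kcal/mol or less counts as about the same. For the loss of carbon dioxide from the ring, the calculation finds a barrier of 37.3 kcal/mol in the gas phase. Acetonitrile lowers the barrier by 2.6 kcal/mol in the conductor-like model and lowers it by 1.5 kcal/mol in SMD. In `O=[C:3]=[O:8]`, C3 bears two doubly bonded oxygens, and one of them is O8. Toluene lowers the barrier by 1.3 kcal/mol in the conductor-like model and lowers it by 0.3 kcal/mol in SMD: the second counts as about the same as in the gas phase. In the diene, C4 and C5 are the two terminal methylene carbons. Of the two solvents in the conductor-like model, acetonitrile gives the lower barrier, by 1.3 kcal/mol. Charges are IAO charges. The labelled atoms are C9, C2, C4, C3, O8 and C5 of the lactone ring as drawn, and at them C4-C3 and C5-O8 break, C4-C2, C9-C5 and O8-C3 each rises to a double bond, and C2-C9 drops to a single bond. At the transition state the labelled atoms bear 0.29 e more charge, signs aside, than at the reactant end of the path. In every 100 steps computed alike whose labelled atoms bear over 0.10 e more charge, signs aside, at the transition state, acetonitrile in the conductor-like model lowers the barrier in 62, raises it in 17 and leaves it about the same in 21: this step belongs to the 62 with the lower barrier; in SMD acetonitrile lowers this step's barrier.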